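`CO[c:6]1c(=O)o[cH:3][cH:4][cH:7]1.C[C:8]#[CH:9]>>CO[C@@:6]12C(=O)O[C@@H:3]([CH:4]=[CH:7]1)[C:8](C)=[CH:9]2`

`CO[c:6]1c(=O)o[cH:3][cH:4][cH:7]1.FC(F)(F)[C:8]#[CH:9]>>CO[C@@:6]12C(=O)O[C@@H:3]([CH:4]=[CH:7]1)[C:8](C(F)(F)F)=[CH:9]2`

The two reactions shown share their class: either one, taken from left to right as drawn, is a Diels-Alder reaction of a 2-pyrone with an alkyne.

The methyl member and the trifluoromethyl member have one and the same pyrone on the left-hand side, a six-membered ring with a ring oxygen, a carbonyl group and a methoxy group. In this pyrone, C6 carries the methoxy group and stands next to the carbonyl carbon, while C3 is bonded to the ring oxygen. The other molecule on the left-hand side is an alkyne in each case, with a triple bond C9-C8 and a hydrogen atom on C9. The right-hand side of each member is one bridged molecule. Two bonds form in each reaction: C6-C9 and C3-C8. No bond between two atoms is gone altogether. C9-C8 drops to a double bond, C6-C7 and C4-C3 each drop to a single bond, and C7-C4 rises to a double bond. On the right-hand side C6 and C3 are bridgeheads, linked by three bridges of two atoms each: C7 and C4, C9 and C8, and the carbonyl carbon with the ring oxygen. The one group that is changed stands on C8: a methyl group in the methyl member, a trifluoromethyl group in the trifluoromethyl member. On the left-hand side it sits directly on an atom of the triple bond. On the right-hand side it sits on C8 again, directly on an atom of the new bond C3-C8 and next to C3 and C9.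

The reaction energies compared are electronic ones, from the single level B3LYP-D3(BJ)/def2-SVP; right-hand side less left-hand side, taken between the separate, relaxed molecules of the two sides: that is either member's reaction energy; a difference of 1.0 kcal/mol or less is too close to call; above that, the lower reaction energy is the more negative or less positive one; in the solvent model no structure is relaxed again: reactants and products stand as optimised in the gas phase. Taken in the gas phase, the reaction energy is -32.8 kcal/mol in the methyl member's case and -41.0 kcal/mol in the trifluoromethyl member's; the trifluoromethyl member's reaction energy is the lower of the two, by 8.2 kcal/mol. The methyl member's reaction energy in a conductor-like polarizable continuum model of acetonitrile amounts to -29.1 kcal/mol, the trifluoromethyl member's to -37.6 kcal/mol; the difference comes to 8.5 kcal/mol, and the lower value belongs to the trifluoromethyl member. On paper, the trifluoromethyl member's reaction forwards and the methyl member's backwards add up to an exchange, whose energy is the trifluoromethyl member's reaction energy less the methyl member's. Putting the conductor-like model of acetonitrile in place of the gas phase shifts the methyl member's reaction energy by +3.7 kcal/mol and the trifluoromethyl member's by +3.4 kcal/mol; the difference was -8.2 kcal/mol and becomes -8.5 kcal/mol: a change of 0.3 kcal/mol. From 315 reactions of this class 533 pairs were formed and counted: one reaction energy shifts by 2.0 kcal/mol and a pair's difference by 0.5 kcal/mol (median sizes); in eight pairs out of ten the difference changes by 0.9 kcal/mol at most; for the 414 pairs that can be ranked in the gas phase, the ranking in the conductor-like model of acetonitrile is the same in 383, reversed in none and too close to call in 31; this pair was itself counted. If a further pair from the class is to be judged, take the difference in the conductor-like model of acetonitrile to be its value in the gas phase: within 0.9 kcal/mol of that value eight times out of ten; in 383 of the 414 ranked pairs the lower member stays the same; the 0.5 kcal/mol of a difference compares with 2.0 kcal/mol for a reaction energy on its own: at least double; the counts compare one setting with the other and give no verdict on the continuum model. This pair: a change of 0.3 kcal/mol in the difference, within the 0.9 kcal/mol that covers eight pairs in ten; the trifluoromethyl member stays the lower member, in the gas phase and in the conductor-like model of acetonitrile.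

How often such an estimate holds was counted on some computed cases of the class; for further cases it may hold less often.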